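`C[C@@H]1[C@@H]([Si](C)(C)C)[C@@H:9]2[CH:3]=[N:1][C@H:2]1[N:7]=[N:8]2>>C[C@@H]1[C@@H]([Si](C)(C)C)[CH:9]=[CH:3][N:1]=[CH:2]1.[N:8]#[N:7]`

`C[C@@H]1[C@@H](C=O)[C@@H:9]2[CH:3]=[N:1][C@H:2]1[N:7]=[N:8]2>>C[C@@H]1[C@@H](C=O)[CH:9]=[CH:3][N:1]=[CH:2]1.[N:8]#[N:7]`

As drawn, from left to right, either reaction is a retro-Diels-Alder loss of dinitrogen from the bridged adduct of an azine and an alkene or allene.

The two structures differ at one position: the trimethylsilyl member carries a trimethylsilyl group on a ring carbon, and the formyl member carries a formyl group on that same carbon. The rest of the drawing is the same in both. Each reactant is a bridged bicycle with two bridgehead carbons, C9 and C2, joined by three bridges of two atoms each. One bridge is the nitrogen pair N8-N7, drawn with a double bond. The second is C3 and N1, also drawn with a double bond. The third is two saturated carbons: one bears a methyl group and is bonded to C2, and the other bears the changed group and is bonded to C9. That group therefore stands next to C9, an atom that loses a bond, and on no reacting atom itself. In both reactions C9-N8 and N7-C2 break, and no new connection between atoms forms. N8-N7 rises to a triple bond, C9-C3 rises to a double bond, C2-N1 rises to a double bond, and N1-C3 drops to a single bond. The products are dinitrogen and a dihydropyridine, a six-membered ring with one nitrogen, which keeps the methyl group and the changed group on its two saturated carbons.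

Both members' barriers are counted from the reactant at its lowest located minimum; the kind of energy and the level stay the same throughout: electronic energy, at B3LYP-D3(BJ)/def2-SVP; each structure is the one optimised in the gas phase, with the solvent model added by a single-point calculation; which barrier is the lower is said only for gaps over 1.0 kcal/mol.

For the trimethylsilyl member the barrier in the gas phase is 9.4 kcal/mol, for the formyl member it is 7.4 kcal/mol, a gap of 2.0 kcal/mol with the formyl member as the lower.

The trimethylsilyl member comes to a barrier of 11.3 kcal/mol in a conductor-like polarizable continuum model of acetonitrile, the formyl member to one of 9.4 kcal/mol: the formyl member has the lower barrier, by 1.9 kcal/mol.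

Going from the gas phase to the conductor-like model of acetonitrile, the barrier of the trimethylsilyl member moves by +1.9 kcal/mol, that of the formyl member by +2.0 kcal/mol; with its sign, as the formyl member's barrier less the trimethylsilyl member's, the gap reads -2.0 kcal/mol and then -1.9 kcal/mol: a move of 0.1 kcal/mol.

Taking the counted pairs of the class together, 416 pairs of 385 reactions, barriers move by 1.7 kcal/mol in the median, gaps by 0.1 kcal/mol, each taken without its sign; in eight of ten pairs the gap moves by 0.3 kcal/mol at most; of the 71 pairs whose gap is called in the gas phase, the order in the conductor-like model of acetonitrile is the same in 44, the reverse in none and too close to call in 27; this pair is among those counted.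

With a further pair of the class in view, the gap in the gas phase carries over to the conductor-like model of acetonitrile as it is, within 0.3 kcal/mol in eight cases of ten; a single barrier is another matter: its median move, 1.7 kcal/mol, is at least twice the gap's, 0.1 kcal/mol; these numbers leave aside how near the continuum model comes to the truth.

Here the gap moves by 0.1 kcal/mol, which is within the allowance of 0.3 kcal/mol; the order of the two holds, with the formyl member the lower in the gas phase as in the conductor-like model of acetonitrile.

How often such an estimate holds was counted on some computed cases of the class; for further cases it may hold less often.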